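Let us start with the ring of atoms in which the bonds change, and for that we put the whole reaction on the board: `CS(=O)(=O)/[CH:4]=[CH:5]/[CH:1]=[CH2:7].c1cc(C[CH:8]=[O:3])co1>>CS(=O)(=O)[C@@H:4]1[CH:5]=[CH:1][CH2:7][C@@H:8](Cc2ccoc2)[O:3]1`. We walk round the ring: C7, C1, C5, then C4, which carries the methylsulfonyl group, then O3 and C8 of the aldehyde, and back to C7. At the saddle point these reacting atoms form a ring of six atoms, and the shape of the transition state is exo. Two bonds form: C7-C8 and C4-O3. C1-C5 rises to a double bond. C7-C1 drops to a single bond, C5-C4 drops to a single bond, and C8-O3 drops to a single bond. The step drawn here, read from left to right, is a hetero-Diels-Alder reaction of a diene with a heterodienophile. The furan ring, on its methylene arm at C8, stands the same on both sides of the drawing.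

Now the open questions. How high is the barrier for this step? What is the reaction energy? And how far do these numbers differ from level to level on the same structures? The saddle point and the minima on both sides are optimised at B3LYP-D3(BJ)/def2-SVP, and every other level we take is a single point on those structures.

Before any energy, we fix the setting, unless another is named: electronic energy, B3LYP-D3(BJ)/def2-SVP, the gas phase, with a barrier measured from the separated molecules. For this step the calculation gives an 18.6 kcal/mol barrier at B3LYP-D3(BJ)/def2-SVP in the gas phase, in electronic energy, above the separated molecules. For the whole step we write down a reaction energy of -34.9 kcal/mol at B3LYP-D3(BJ)/def2-SVP in the gas phase, in electronic energy, between the separate, relaxed molecules of the two sides.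

Now we swap one basis set for another and leave the rest of the name alone. The swap brings a 17.9 kcal/mol barrier at B3LYP-D3(BJ)/6-31G(d)//B3LYP-D3(BJ)/def2-SVP in the gas phase, in electronic energy, above the separated molecules. Beside it goes a reaction energy of -33.1 kcal/mol at B3LYP-D3(BJ)/6-31G(d)//B3LYP-D3(BJ)/def2-SVP in the gas phase, in electronic energy, between the separate, relaxed molecules of the two sides. Set against B3LYP-D3(BJ)/def2-SVP, B3LYP-D3(BJ)/6-31G(d)//B3LYP-D3(BJ)/def2-SVP moves the barrier, counted from the separated molecules, by 0.7 kcal/mol: the two values count as about the same; both barriers are in electronic energy in the gas phase.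

Next we hold that basis set and change the functional, and the board now carries a 21.8 kcal/mol barrier at M06-2X/6-31G(d)//B3LYP-D3(BJ)/def2-SVP in the gas phase, in electronic energy, above the separated molecules. The entry next to it is a reaction energy of -37.8 kcal/mol at M06-2X/6-31G(d)//B3LYP-D3(BJ)/def2-SVP in the gas phase, in electronic energy, between the separate, relaxed molecules of the two sides. Set against B3LYP-D3(BJ)/def2-SVP, M06-2X/6-31G(d)//B3LYP-D3(BJ)/def2-SVP raises the barrier, counted from the separated molecules, by 3.2 kcal/mol; both barriers are in electronic energy in the gas phase.

Then we hold that functional and change the basis set, which brings us to a 26.3 kcal/mol barrier at M06-2X/def2-TZVP//B3LYP-D3(BJ)/def2-SVP in the gas phase, in electronic energy, above the separated molecules. Under it we write a reaction energy of -31.6 kcal/mol at M06-2X/def2-TZVP//B3LYP-D3(BJ)/def2-SVP in the gas phase, in electronic energy, between the separate, relaxed molecules of the two sides. Set against B3LYP-D3(BJ)/def2-SVP, M06-2X/def2-TZVP//B3LYP-D3(BJ)/def2-SVP raises the barrier, counted from the separated molecules, by 7.7 kcal/mol; both barriers are in electronic energy in the gas phase.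

We finish with one further functional on that basis set, and here we have a 27.0 kcal/mol barrier at ωB97X-D/def2-TZVP//B3LYP-D3(BJ)/def2-SVP in the gas phase, in electronic energy, above the separated molecules. Its partner on the board is a reaction energy of -30.4 kcal/mol at ωB97X-D/def2-TZVP//B3LYP-D3(BJ)/def2-SVP in the gas phase, in electronic energy, between the separate, relaxed molecules of the two sides. Set against B3LYP-D3(BJ)/def2-SVP, ωB97X-D/def2-TZVP//B3LYP-D3(BJ)/def2-SVP raises the barrier, counted from the separated molecules, by 8.4 kcal/mol; both barriers are in electronic energy in the gas phase.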